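Which groups sit on the reacting atoms? In `C[S@H+:7][Si-:8](c1ccco1)c1ccco1>>C[S:7][SiH:8](c1ccco1)c1ccco1`, a methyl group sits on S7 and two furyl rings sit on Si8. Each furan ring is a five-membered ring of four carbons and one oxygen. The step drawn here, read from left to right, is a shift of a hydrogen from sulfur to silicon in the Lewis adduct of a silylene with a single thiol molecule, the second half of the insertion into the S-H bond, computed in the gas phase.

What is the molecule on the left? `C[S@H+:7][Si-:8](c1ccco1)c1ccco1` carries a formal positive charge on S7 and a formal negative charge on Si8, and its net charge is zero. S7 has three neighbours: the methyl carbon, H7 and Si8. Si8 also has three neighbours: S7 and the two ring carbons, each of which stands next to a ring oxygen.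

What is the molecule on the right? `C[S:7][SiH:8](c1ccco1)c1ccco1` has no formal charges. S7 has two neighbours, the methyl carbon and Si8. S7 with its methyl group is a methylthio group on Si8. Si8 has four neighbours: S7, the former H7 and the two ring carbons.

Which bonds differ between the two sides? Si8-H7 is the new bond, and S7-H7 is lost. On the left, the one neighbour of H7 is S7; on the right, it is Si8.

Both levels are run on one set of geometries, from B3LYP-D3(BJ)/def2-SVP; by reaction energy is meant the difference between the reactant and the product, each at its lowest located minimum; electronic energies in the gas phase are used throughout. The reaction energy of this step is -41.2 kcal/mol at B3LYP-D3(BJ)/def2-SVP, -44.4 kcal/mol at ωB97M-V/def2-TZVP; that is a shift of -3.2 kcal/mol. Within the class, over 141 counted steps, the median shift is -1.7 kcal/mol and eight of ten fall between -2.5 kcal/mol and -0.9 kcal/mol; this step, one of those counted, lies under that span. As to a further step of the class, take 1.7 kcal/mol off the value at B3LYP-D3(BJ)/def2-SVP, and the result estimates that step's reaction energy at ωB97M-V/def2-TZVP, with a margin of 0.8 kcal/mol (how far that span reaches from its median); the margin is on the shift between the two levels alone, not on how accurate either level is. Applied to this step, the rule turns -41.2 kcal/mol into -42.9 kcal/mol (less 1.7 kcal/mol); the value computed at ωB97M-V/def2-TZVP is -44.4 kcal/mol, a gap of 1.5 kcal/mol, outside the margin; taken over unchanged, the value at B3LYP-D3(BJ)/def2-SVP would lie 3.2 kcal/mol from the one at ωB97M-V/def2-TZVP.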